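A: Two bonds have to break in `C[C:5]1(C)[N:3]=[N:9][C:2](CCC#N)(CCC#N)[S:7]1>>C[C:5](C)=[S+:7][C-:2](CCC#N)CCC#N.[N:3]#[N:9]`: C5-N3 and N9-C2. Between atoms that start apart, the drawing makes no new bond.

B: What do the two breaks leave behind?

A: The five-membered ring opens at both nitrogen atoms, and N3 and N9 leave as dinitrogen, joined by a triple bond. C5 keeps its two methyl groups and C5-S7 rises to a double bond. C2 keeps its two chains with their cyano groups and carries the formal negative charge, while S7 carries the formal positive one.

As drawn, from left to right, this step is a loss of dinitrogen from a 2,5-dihydro-1,3,4-thiadiazole to a reactive thiocarbonyl ylide, which goes on to a thiirane in the Barton-Kellogg olefination.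

B: Where was the saddle point found?

A: The saddle point and the minima on both sides were optimised at B3LYP-D3(BJ)/def2-SVP. Every other level here is a single point on those geometries.

B: Then two questions stay open. How high is the barrier, and how far does the number differ from level to level?

A: One convention comes ahead of the numbers: energies are given in electronic energy at B3LYP-D3(BJ)/def2-SVP in the gas phase, unless something else is named, and a barrier is counted from the reactant at its lowest located minimum.

B: Give me the shifts, then the barriers. Which levels come up?

A: Two levels share the basis set of the geometry's own level. Going from B3LYP-D3(BJ)/def2-SVP to B3LYP/def2-SVP//B3LYP-D3(BJ)/def2-SVP, in electronic energy in the gas phase, raises the barrier, counted from the reactant at its lowest located minimum, by 2.2 kcal/mol. Beside it, going from B3LYP-D3(BJ)/def2-SVP to PBE0-D3(BJ)/def2-SVP//B3LYP-D3(BJ)/def2-SVP, in electronic energy in the gas phase, raises the barrier, counted from the reactant at its lowest located minimum, by 6.4 kcal/mol.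

B: And the levels on another basis set?

A: Two of them share one. Going from B3LYP-D3(BJ)/def2-SVP to M06-2X/6-311+G(d,p)//B3LYP-D3(BJ)/def2-SVP, in electronic energy in the gas phase, raises the barrier, counted from the reactant at its lowest located minimum, by 5.3 kcal/mol. Next, going from B3LYP-D3(BJ)/def2-SVP to ωB97X-D/6-311+G(d,p)//B3LYP-D3(BJ)/def2-SVP, in electronic energy in the gas phase, raises the barrier, counted from the reactant at its lowest located minimum, by 7.5 kcal/mol.

B: One remains.

A: It has a basis set of its own: going from B3LYP-D3(BJ)/def2-SVP to ωB97M-V/def2-TZVP//B3LYP-D3(BJ)/def2-SVP, in electronic energy in the gas phase, raises the barrier, counted from the reactant at its lowest located minimum, by 5.6 kcal/mol.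

B: Now the barriers themselves, starting from the geometry's own level.

A: The starting point is a 30.4 kcal/mol barrier in electronic energy above the reactant at its lowest located minimum at B3LYP-D3(BJ)/def2-SVP in the gas phase. The two single points on the same basis set give a 32.6 kcal/mol barrier in electronic energy above the reactant at its lowest located minimum at B3LYP/def2-SVP//B3LYP-D3(BJ)/def2-SVP in the gas phase and a 36.8 kcal/mol barrier in electronic energy above the reactant at its lowest located minimum at PBE0-D3(BJ)/def2-SVP//B3LYP-D3(BJ)/def2-SVP in the gas phase.

B: The next pair?

A: Here the calculation has a 35.7 kcal/mol barrier in electronic energy above the reactant at its lowest located minimum at M06-2X/6-311+G(d,p)//B3LYP-D3(BJ)/def2-SVP in the gas phase, then a 37.9 kcal/mol barrier in electronic energy above the reactant at its lowest located minimum at ωB97X-D/6-311+G(d,p)//B3LYP-D3(BJ)/def2-SVP in the gas phase.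

B: And the remaining level?

A: It stands at a 36.0 kcal/mol barrier in electronic energy above the reactant at its lowest located minimum at ωB97M-V/def2-TZVP//B3LYP-D3(BJ)/def2-SVP in the gas phase.

B: What lies between the ring on one side and the ylide with dinitrogen on the other?

A: The geometry's own level has a 16.1 kcal/mol reaction energy in electronic energy between the separate, relaxed molecules of the two sides at B3LYP-D3(BJ)/def2-SVP in the gas phase. The same order of levels continues with a 13.4 kcal/mol reaction energy in electronic energy between the separate, relaxed molecules of the two sides at B3LYP/def2-SVP//B3LYP-D3(BJ)/def2-SVP in the gas phase and a 23.5 kcal/mol reaction energy in electronic energy between the separate, relaxed molecules of the two sides at PBE0-D3(BJ)/def2-SVP//B3LYP-D3(BJ)/def2-SVP in the gas phase. Then come a 17.2 kcal/mol reaction energy in electronic energy between the separate, relaxed molecules of the two sides at M06-2X/6-311+G(d,p)//B3LYP-D3(BJ)/def2-SVP in the gas phase and a 19.3 kcal/mol reaction energy in electronic energy between the separate, relaxed molecules of the two sides at ωB97X-D/6-311+G(d,p)//B3LYP-D3(BJ)/def2-SVP in the gas phase. The remaining entry is a 14.1 kcal/mol reaction energy in electronic energy between the separate, relaxed molecules of the two sides at ωB97M-V/def2-TZVP//B3LYP-D3(BJ)/def2-SVP in the gas phase.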